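In `C[S@:2](=[O:9])[S:5][CH2:3]Cc1ccccc1`, S2 carries a methyl group and the doubly bonded O9, and its third bond runs to S5. S2 is a stereocentre as drawn, and it bears three substituents, whereas S5 bears two. S5 is bonded to C3, a methylene carbon that bears H3, a second hydrogen and a benzyl group. No atom carries a formal charge as drawn. The step as drawn is `C[S@:2](=[O:9])[S:5][CH2:3]Cc1ccccc1>>C[S:2][OH:9].c1ccc(C[CH:3]=[S:5])cc1`. The step drawn here, read from left to right, is a syn elimination of a thiosulfinate over five centres, giving a thiocarbonyl compound and a sulfenic acid. O9 takes up H3 from C3: the H3-O9 bond forms and the H3-C3 bond breaks. The S5-S2 bond breaks in the same step, which divides the starting molecule into two. The S2-O9 bond drops to a single bond, and the C3-S5 bond rises to a double bond. At the saddle point the five atoms S2, O9, H3, C3 and S5 form a ring. The new hydroxyl group of `C[S:2][OH:9]` stands on S2; the new thiocarbonyl group of `[S:5]=[CH:3]Cc1ccccc1` joins C3, which now bears one hydrogen and the benzyl group, to S5. The two barriers told here count from the reactant at its lowest located minimum; in this class one molecule passes through the saddle point; all at B3LYP-D3(BJ)/def2-SVP, geometries and harmonic frequencies too, as an ideal gas at 298.15 K and 1 atm. A free energy of activation holds more than the electronic barrier: the changes in zero-point energy and thermal enthalpy, and the entropy change times minus the temperature. This step's barrier is 17.9 kcal/mol in electronic energy and 13.7 kcal/mol in free energy: a correction of -4.2 kcal/mol. One molecule keeps its translation and nearly all its rotation: the entropy term alone comes to -0.4 kcal/mol. In the 32 steps counted for this class the median correction is -3.3 kcal/mol, four in five from -3.8 kcal/mol to -2.8 kcal/mol; this step's correction lies under that range. With only the electronic barrier of a further step in hand: take off 3.3 kcal/mol, keep 0.5 kcal/mol as margin; at least four of five counted steps lay inside. What the median correction gives here, 14.6 kcal/mol, misses the computed 13.7 kcal/mol by 0.9 kcal/mol: outside the margin. The def2-SVP basis is too small for the bonds of oxidised sulfur. B3LYP-D3(BJ)/def2-SVP puts this step's electronic barrier too low: on the same geometries ωB97M-V/def2-TZVP gives 29.6 kcal/mol.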